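Question: for the addition of `C[N:2]=[O:8]` to `N=[C:7](N)[NH2:9]`, giving `[H]/N=C(/N)ON(C)N`, how high is the barrier and what does the transition state look like?

The forecaster's first thought on seeing the structures was that this would be a four-centre exchange. In the drawn structures N2-N9 forms, O8-C7 forms and C7-N9 breaks, so the amino nitrogen moves from the guanidine carbon to the nitroso nitrogen while the oxygen takes its place on carbon. The four reacting atoms, C7, N9, N2 and O8, close a ring of four atoms at the transition state. The forecaster reasoned that such a small ring would bring poor orbital alignment and a costly angle at each corner. It reasoned that the lone pair of the amino nitrogen would be shared with the pi system of the guanidine, so that this nitrogen should leave carbon only reluctantly. The nitroso nitrogen was thought to be a weak electrophile. The forecaster argued that the amino and imino groups remaining on the carbon should steady the positive charge expected to build there, and that this should keep the cost from becoming extreme. The product was thought to offer no strong thermodynamic pull, so the saddle point should gain nothing from that side. The forecaster concluded that the barrier would be a high one.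

On geometry, the forecaster pictured the breaking carbon-nitrogen bond as stretched beyond a normal single bond, though it should still be intact in part. It reasoned that the oxygen would still be distant, since the carbon it approaches should still feel four neighbours. The forecaster judged that bond making and bond breaking would each stand near their midpoint, and that the transition state should therefore lie in the middle of the path.

Now the calculation. To fix the names, partner A is `N=[C:7](N)[NH2:9]`, which bears C7 and N9, and partner B is `C[N:2]=[O:8]`, which bears N2 and O8. The geometry comes before the energy. At the saddle point the optimised structure has O8-C7 measuring 1.92 Å at the transition state, against O8-C7 measuring 1.37 Å at the product end of the path. Regarding this carbon-oxygen distance, the blind forecast of 1.80 Å for O8-C7 at the transition state came out 0.12 Å too short, which counts as a hit. The bond that has to go starts with C7-N9 measuring 1.41 Å at the reactant end of the path, and the saddle point shows C7-N9 measuring 1.65 Å at the transition state. The forecast of 1.90 Å for C7-N9 came out 0.25 Å too long. The third changing bond is found with N2-N9 measuring 1.45 Å, beside N2-N9 measuring 1.38 Å at the product end of the path.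

How far has each bond come in terms of electrons? For what follows, the bond orders are of Wiberg's kind, in the IAO basis and the charges are IAO charges, at B3LYP-D3(BJ)/def2-SVP. In these terms N2-N9 has covered 87% of the way to its product bond order at the transition state, while O8-C7 has covered 35% of the way to its product bond order. For the breaking bond, C7-N9 has covered 38% of the way to its product bond order. Against the guess that bond making would stand near its midpoint, N2-N9 is already well past that point. As to the sequence, along the path O8-C7 lags behind N2-N9, and along the path C7-N9 lags behind N2-N9. The nitroso bond itself is found with an N2-O8 bond order of 1.02 at the transition state. The spread among the bonds is expressed by a synchronicity of 0.69 at the transition state, and the path runs in one stage. Then the average: on average the three forming and breaking bonds stand at 53% of their change in bond order at the transition state. On the position of the saddle point along the path, the blind forecast that the transition state would be central holds: the transition state is central.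

Charge moves between the two molecules as well: partner A has given up 0.45 e of charge at the transition state. On the oxygen the charge goes from -0.22 e on O8 at the reactant end of the path to -0.57 e on O8 at the transition state. On the migrating nitrogen it goes from -0.53 e on N9 at the reactant end of the path to -0.19 e on N9 at the transition state. The frontier orbitals give the direction, because the gap from the HOMO of partner A to the LUMO of partner B at B3LYP-D3(BJ)/def2-SVP, 3.9 eV, is smaller than the gap from the HOMO of partner B to the LUMO of partner A at B3LYP-D3(BJ)/def2-SVP, 7.3 eV.

What remains is the height. As a convention, the level is ωB97M-V/def2-TZVP//B3LYP-D3(BJ)/def2-SVP in the gas phase and the energies are given in electronic energy, unless something else is named; a barrier is counted from the separated molecules. Splitting the cost between the two molecules, the 31.8 kcal/mol of electronic energy to distort partner A, the 25.2 kcal/mol of electronic energy to distort partner B and the electronic interaction energy of -9.0 kcal/mol between them add up to the barrier of 48.0 kcal/mol in electronic energy above the separated molecules at B3LYP-D3(BJ)/def2-SVP in the gas phase. The final answer to the question is a barrier in electronic energy above the separated molecules at ωB97M-V/def2-TZVP//B3LYP-D3(BJ)/def2-SVP in the gas phase that comes to 50.2 kcal/mol. With that value in hand, the blind forecast of 45.0 kcal/mol for the barrier in electronic energy above the separated molecules at ωB97M-V/def2-TZVP//B3LYP-D3(BJ)/def2-SVP in the gas phase came out 5.2 kcal/mol too low.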